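Look at the reaction as drawn: `C/[N:7]=[CH:9]/[O:5][C:3](=O)c1ccoc1>>C[N:7]([CH:9]=[O:5])[C:3](=O)c1ccoc1`. As drawn, from left to right, this step is a Mumm rearrangement. Start with the left-hand molecule and its reacting atoms. What does N7 carry? A methyl group, and a double bond to C9. C9 carries one hydrogen and a single bond to O5, and O5 links on to C3. And C3? That is a carbonyl carbon, with its own doubly bonded oxygen, and its remaining bond goes to a furan ring, at a ring carbon separated from the ring oxygen by one other ring carbon. Which bonds change on the way to the right-hand molecule? C3 passes from O5 to N7: O5-C3 breaks and N7-C3 forms. C9-O5 rises to a double bond, and C9-N7 drops to a single bond. What do you have on the right? N7 has three single bonds, to the methyl group, to C9 and to C3. C9, with its hydrogen and its double bond to O5, is a formyl group. Every barrier here is an electronic energy at B3LYP-D3(BJ)/def2-SVP; the structures are the gas-phase ones throughout, and a solvent model is laid on them in single-point calculations; the zero of every barrier is the reactant at its lowest located minimum. The barrier of this step is 22.9 kcal/mol in a conductor-like polarizable continuum model of acetonitrile, 22.4 kcal/mol in the SMD (solvation model based on density) continuum model of acetonitrile; that makes a shift of -0.5 kcal/mol. Across the 155 steps counted in this class, this change of model moves the barrier by -0.5 kcal/mol in the median; -0.8 kcal/mol to -0.3 kcal/mol covers eight of ten steps; this step is one of the counted; it lies within that span. As for a further step of this class, the barrier in the SMD model of acetonitrile is estimated as the one in the conductor-like model of acetonitrile less 0.5 kcal/mol, plus or minus 0.3 kcal/mol, the span's greatest distance from the median; no error of a continuum model is in that margin, only the spread of the shift; with 0.3 kcal/mol of margin on 0.5 kcal/mol, eight cases of ten share the sign of the shift, while its size runs from -0.8 kcal/mol to -0.3 kcal/mol. For the step at hand, 22.9 kcal/mol less 0.5 kcal/mol gives 22.4 kcal/mol, the very value computed in the SMD model of acetonitrile, to the tenth; had nothing been taken off, 0.5 kcal/mol would lie between the two.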